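What the forecaster could see was the pair of reactants, `C=C(C)[CH:9](C)[NH2:8]` and `N=[C:6]=[NH:3]`, the pair of products, `[H]/[N:8]=[C:9](\C)C(=C)C` and `[H]/N=[CH:6]\[NH2:3]`, and the list of bonds that change. What it could not see was any energy, any length or any bond order of the calculation.

The drawn structures say this much. In the reactants H9 is bonded to C9 and H8 to N8, both in the amine. In the products the former H9 is bonded to C6 and the former H8 to N3, both in the second molecule. C6-H9 forms and N3-H8 forms, while C9-H9 breaks and N8-H8 breaks. C9-N8 rises to a double bond, and N3-C6 drops to a single bond. At the transition state the reacting atoms form a ring of six atoms.

On the barrier, the forecaster reasoned that H9 would leave C9 with hydride character. It expected the positive charge developing on C9 to be stabilised by the allylic position, by the methyl group and by the lone pair on the neighbouring nitrogen. The forecaster thought of C6 as an electrophilic carbon, but it expected the bending of the cumulated unit to cost energy. The forecaster assumed a range of barriers for comparable transfers of two hydrogens. It expected an exothermic step and an attractive approach of the two partners to pull the value toward the low part of that range.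

On the geometry, the forecaster pictured H9 roughly between the two carbons and somewhat closer to C9. H8 was expected to remain mostly bound to N8, with only a long contact to N3. The forecaster argued that an exothermic step with two long forming bonds should have an early transition state.

The RGD1 data set gives the saddle point and the energies: electronic energies at B3LYP-D3/TZVP in the gas phase, each side as the set optimised it, each molecule on its own. Ours, on the set's geometries, are the bond orders (Wiberg, IAO basis) and the IAO charges, at B3LYP-D3(BJ)/def2-SVP. The set assigned the saddle point to this reaction with a trained classifier, and it reports no path followed from it at a DFT level.

The geometry comes before the energies. For the hydrogen between the two carbons, the optimised saddle point has C6-H9 measuring 1.23 Å at the transition state, beside C9-H9 measuring 1.50 Å. On that forming bond, the forecast of 1.42 Å for C6-H9 was 0.19 Å too long. For the hydrogen between the two nitrogens, the same structure shows N3-H8 measuring 1.87 Å and N8-H8 measuring 1.04 Å. The forecast of 1.65 Å for N3-H8 was 0.22 Å too short.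

The bond orders describe the same picture in another measure. On the carbon side, C6-H9 has made 64% of its change in bond order, and C9-H9 has made 67% of its change in bond order. On the nitrogen side, N3-H8 has made 14% of its change in bond order, and N8-H8 has made 16% of its change in bond order. The two bonds of the ring that only change their order appear as C9-N8 with a bond order of 1.32 and N3-C6 with a bond order of 1.57. Between the two forming bonds, C6-H9 is further along than N3-H8 at the transition state. Over the whole set, on average the four forming and breaking bonds stand at 40% of their change in bond order at the transition state. As to where the saddle point stands between the two sides: the blind forecast that the transition state would be early does not hold: the transition state is central.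

The energies remain. The data set reports a reaction energy that comes to -4.9 kcal/mol. For the back reaction there is a 40.6 kcal/mol reverse barrier above the separate products. In the forward direction the calculation finds a barrier of 35.7 kcal/mol above the separate reactants. Against that number, the blind forecast of 24.0 kcal/mol for the barrier was 11.7 kcal/mol too low.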